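Reading the drawing of `C[NH:1][C:4](=[O:3])[C@H:7](N)[CH:5]=O>>N[CH:7]=[C:4]=[O:3].C[NH:1][CH:5]=O`: C7 carries an amino group and one hydrogen and sits between two carbonyl carbons, the amide carbon C4 and the aldehyde carbon C5, while the amide nitrogen N1 carries a methyl group and one hydrogen. A carbon-nitrogen bond forms, a carbon-carbon bond breaks, a carbon-nitrogen bond breaks and a carbon-carbon single bond becomes a double bond: this pattern the step shares with the other members of its class, steps that start from one molecule, all from two public data sets, all recomputed at one level. The sorting looks at the changing bonds and at which of them share an atom, at nothing beyond in the molecule; the members hold up to 10 non-hydrogen atoms.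

The reactant is one molecule: a secondary amide built from N1, C4 and O3, with an aldehyde group on the neighbouring carbon C7, which is a stereocentre as drawn. C5 carries the aldehyde hydrogen and its oxygen. Two molecules come out of it. In the same step N1-C4 breaks, C7-C5 breaks and N1-C5 forms, while C7-C4 rises to a double bond. The aldehyde carbon C5 changes partner, from C7 to N1. At the saddle point N1, C4, C7 and C5 make up the four-membered ring of the reacting atoms, with O3 outside it. New in the products: C7, now without a stereocentre, bears the amino group, one hydrogen and a double bond to C4, and C4 bears double bonds to C7 and O3, which makes `NC=C=O` an aminoketene. N1 now bears C5 along with its methyl group and hydrogen, which makes `CNC=O` a formamide with a methyl group on nitrogen.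

In this class one molecule passes through the saddle point; level, geometries and harmonic frequencies: B3LYP-D3(BJ)/def2-SVP; an ideal gas, 298.15 K, 1 atm; barriers count from the minimum at the reactant end of the path. Zero-point energy, thermal enthalpy and entropy all change on the way up; the first two changes, and minus the temperature times the third, make the electronic barrier a free energy of activation. This step's barrier: 52.0 kcal/mol in electronic energy, 53.0 kcal/mol in free energy; the correction is +1.0 kcal/mol. In the 387 steps counted for this class the median correction is -1.9 kcal/mol, four in five from -3.4 kcal/mol to -0.8 kcal/mol; this step's correction lies over that range. For a further step of the class: its electronic barrier less 1.9 kcal/mol, margin 1.5 kcal/mol: enough in at least four of five counted steps. The rule's answer for this step is 50.1 kcal/mol, the calculated barrier 53.0 kcal/mol; they part by 2.9 kcal/mol: outside the margin.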